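`O=[C:7]=[CH:4]Cl.c1csc([CH:1]=[O:6])c1`

Each of the four ketenes carries one group on its terminal carbon C4, directly beside the central carbon C7, and each meets the aldehyde `[O:6]=[CH:1]c1cccs1`, whose carbonyl carbon C1 bears the thiophene ring. That group is chlorine in the chloro member, `O=[C:7]=[CH:4]Cl`, and a methyl group in the methyl member, `C[CH:4]=[C:7]=O`. It is bromine in the bromo member, `O=[C:7]=[CH:4]Br`, and fluorine in the fluoro member, `O=[C:7]=[CH:4]F`. Three members place a halogen on C4, and one places a carbon there. The reaction, drawn for the chloro member, is `O=[C:7]=[CH:4]Cl.c1csc([CH:1]=[O:6])c1>>O=[C:7]1[C@@H:4](Cl)[C@H:1](c2cccs2)[O:6]1`. In every member C4-C1 forms and C7-O6 forms. C4-C7 drops to a single bond, and C1-O6 drops to a single bond. Every product is a four-membered lactone. In the product the varied group stays on C4, a ring atom bonded to both C7 and C1.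

From these structures the forecaster reasoned that attack of O6 on C7 would be the decisive event. It reasoned that negative charge would then build up on the ketene fragment. A group on C4 that stabilized this charge should lower the barrier, and a group pushing electrons toward the ketene should raise it. The methyl group was thought to offer no stabilization, and it was expected to give the highest barrier. All three halogens should make C7 more electrophilic by withdrawing electrons. The forecaster argued that the tight lone pairs of fluorine would repel the charge near C4 and would donate back into the ketene. Chlorine and bromine should stabilize the adjacent charge better and should donate back less. The forecaster judged that bromine would edge out chlorine as the most polarizable halogen and the weakest back-donor. The forecaster expected that the barriers would rise from bromo through chloro and then fluoro to methyl.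

Numbers now enter the argument. What follows is electronic energy at ωB97M-V/def2-TZVP on geometries from B3LYP-D3(BJ)/def2-SVP in the gas phase wherever nothing else is named, with each barrier counted from the separated molecules. On the ordering of the four barriers, the blind forecast that the barriers would rise in the order the bromo member, the chloro member, the fluoro member and the methyl member does not hold: in rising order of the barrier in electronic energy above the separated molecules at ωB97M-V/def2-TZVP//B3LYP-D3(BJ)/def2-SVP in the gas phase: the fluoro member, 9.9 kcal/mol; the chloro member, 15.4 kcal/mol; the bromo member, 17.2 kcal/mol; the methyl member, 22.6 kcal/mol. The computed barriers span a range of 12.7 kcal/mol between the lowest and the highest value of the barrier in electronic energy above the separated molecules at ωB97M-V/def2-TZVP//B3LYP-D3(BJ)/def2-SVP in the gas phase in the series.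

Which quantity changes along with these barriers? For the step from the two molecules to the lactone, in rising order of the reaction energy in electronic energy between the separate, relaxed molecules of the two sides at ωB97M-V/def2-TZVP//B3LYP-D3(BJ)/def2-SVP in the gas phase: the fluoro member, -40.3 kcal/mol; the chloro member, -33.3 kcal/mol; the bromo member, -31.9 kcal/mol; the methyl member, -30.2 kcal/mol. Does the reaction energy go along with the barrier here?

Among the four members, the reaction energy between the separate, relaxed molecules of the two sides rises with the barrier in electronic energy above the separated molecules at ωB97M-V/def2-TZVP//B3LYP-D3(BJ)/def2-SVP in the gas phase.

The transition states come next. The optimised structures show lengths of 2.64 Å for C4-C1 and 1.72 Å for C7-O6 at the transition state of the fluoro member and lengths of 2.62 Å for C4-C1 and 1.62 Å for C7-O6 at the transition state of the chloro member. The same two bonds appear with lengths of 2.60 Å for C4-C1 and 1.59 Å for C7-O6 at the transition state of the methyl member and lengths of 2.57 Å for C4-C1 and 1.59 Å for C7-O6 at the transition state of the bromo member. Does the C4-C1 distance at the transition state go along with the barrier here?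

Among the four members, in every pair that differs in both, the lower barrier in electronic energy above the separated molecules at ωB97M-V/def2-TZVP//B3LYP-D3(BJ)/def2-SVP in the gas phase goes with the longer C4-C1 distance at the transition state; in three further pairs the barrier differs though that distance does not.

Bond orders are Wiberg bond orders in the IAO basis, at B3LYP-D3(BJ)/def2-SVP. For C7-O6, in rising order of the share of its change in bond order that C7-O6 has made at the transition state: the fluoro member, 43%; the chloro member, 55%, and the bromo member, 58%, and the methyl member, 60%, about the same. On the carbon side, C4-C1 has made 15% of its change in bond order at the transition state of the fluoro member, and C4-C1 has made 18% of its change in bond order at the transition state of the chloro member. Likewise, C4-C1 has made 20% of its change in bond order at the transition state of the bromo member, and C4-C1 has made 23% of its change in bond order at the transition state of the methyl member. Along the reaction path, the transition state of the fluoro member is early, and the transition state of the chloro member is early. The transition state of the bromo member is early, and the transition state of the methyl member is central.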